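Which groups sit on or next to the reacting atoms in `CO[CH:4]=[C:6]=O.CC(C)[C:1](C)=[C:2]=O>>CO[C@H:4]1[C:6](=O)[C@@:1](C)(C(C)C)[C:2]1=O`? The step drawn here, read from left to right, is a [2+2] cycloaddition of two ketenes to a cyclobutane-1,3-dione.

On the left stand the two ketenes. In one, C4 carries a methoxy group and one hydrogen and is double-bonded to C6, which carries a doubly bonded oxygen. In the other, C1 carries a methyl group and an isopropyl group and is double-bonded to C2, which also carries a doubly bonded oxygen.

What stands on the right? It is one molecule, built on a ring of four carbons that joins C4 to C6, C6 to C1, C1 to C2 and C2 to C4. C6 and C2 are the two ketone carbons of this ring and lie across it from each other. C4 and C1 lie across it too, and both are drawn as stereocentres.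

Which bonds are new, and which are gone? Two bonds form: C4-C2 and C6-C1. Each joins the substituted end of one ketene to the carbonyl carbon of the other. No link between two atoms is lost outright, but C4-C6 drops to a single bond, and C1-C2 drops to a single bond.

One set of geometries, optimised at B3LYP-D3(BJ)/def2-SVP, serves both levels; all energies are electronic energies in the gas phase; each reaction energy is taken between the separate, relaxed molecules of the two sides.

This step's reaction energy is -28.2 kcal/mol at B3LYP/def2-SVP and -37.0 kcal/mol at B3LYP-D3(BJ)/def2-SVP; that is a shift of -8.8 kcal/mol.

Within the class, over 52 counted steps, the shift has its median at -7.3 kcal/mol; -7.9 kcal/mol to -5.2 kcal/mol holds eight of ten; among those counted, this step lies under that span.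

Given a further step of the class, take 7.3 kcal/mol off its reaction energy at B3LYP/def2-SVP to estimate the one at B3LYP-D3(BJ)/def2-SVP, with a margin of 2.1 kcal/mol, that span's farthest reach from its median; that margin is on the change of level alone.

On this step: -28.2 kcal/mol less 7.3 kcal/mol gives -35.5 kcal/mol; at B3LYP-D3(BJ)/def2-SVP the calculation gives -37.0 kcal/mol, 1.5 kcal/mol away, inside the margin; if the 7.3 kcal/mol is left out, the gap comes to 8.8 kcal/mol; since the margin is the span's longer side, a step beyond the end nearer the median can still lie inside it.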